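`N#Cc1cc(S(=O)(=O)Nc2scc[n:6]2)cc[c:3]1O[c:2]1ccc(Cl)[cH:4][c:12]1-[c:8]1[cH:7][nH:5]n[c:11]1C(F)(F)[F:10]`

The part that moves is the five-membered ring on C8, which turns about the bond C12-C8 against the six-membered ring that carries the chlorine. You asked what it costs to carry these rings past each other.

`N#Cc1cc(S(=O)(=O)Nc2scc[n:6]2)cc[c:3]1O[c:2]1ccc(Cl)[cH:4][c:12]1-[c:8]1[cH:7][nH:5]n[c:11]1C(F)(F)[F:10]`

What happens here is the passage of two joined aromatic rings through a common plane. Next to the axis, C4 bears a hydrogen, C2 bears an ether oxygen, C7 bears a hydrogen and C11 bears a trifluoromethyl group. In the flat form C2 lines up with C7, and C4 with C11. OrbMol v2 (a neural network potential) produced both energies and geometries.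

A forecaster saw only the drawing and the motion, and judged this the easier of the passages, as the alternative forced the oxygen against the trifluoromethyl group. The forecaster took the main cost to be H4 pressing into the fluorines, relieved somewhat by the five-membered ring splaying its outer bonds wider than a six-membered ring does. The oxygen against H7 seemed a mild contact, perhaps even slightly favourable, for H7 was polarised by the nearby ring nitrogen with its hydrogen. The aryloxy group could also rotate its ring aside, and the central bond and ring angles could bend. A small reward from conjugation between the rings trimmed the estimate further, which led the forecaster to a moderate barrier. The start was pictured as strongly twisted but short of perpendicular, with some conjugation kept and the crowding eased by the five-membered ring.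

Now compare that picture with the calculation. At the start the twist about C12-C8 is about 50°, at the transition state 11°, at the end about 80°. The guess of 56° for the twist at the start was about 6° too wide. The potential approximates ωB97M-V with def2-TZVPD. Look next at the geometry around the axis. At the saddle point the dihedral angle C2-C12-C8-C11 comes to 169°. C12-C8 passes from 1.47 Å at the start to 1.48 Å at the saddle and to 1.48 Å at the end. The angle C2-C12-C8 passes from 121° at the start to 123° in the transition structure and to 120° at the end.

Next come the contacts. C3 is the ring carbon on the far side of the ether oxygen. At the transition state, where C2 meets C7, C3···H7 is down to 2.34 Å. On the edge where C4 faces C11, the closest contact at the saddle point is H4···F10 at 2.19 Å. H5 sits on the five-membered ring, and N6 lies in the sulfur-bearing ring at the far end of the molecule. At the transition state the distance H5···N6 measures 3.4 Å; it is 4.0 Å at the start and 2.1 Å at the end.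

The scale is gas-phase electronic energy, from the first minimum, except where stated. Your answer is a barrier of 7.9 kcal/mol in electronic energy. The barrier rests on a single initial conformer. The guess of 6.0 kcal/mol for the barrier in electronic energy was 1.9 kcal/mol too low. The second minimum sits 1.7 kcal/mol above the first in electronic energy. The second minimum faces a barrier of 6.2 kcal/mol in electronic energy for the way back. The free energy of the step at 298 K comes to 1.4 kcal/mol. The passage also carries a barrier of 8.8 kcal/mol in free energy at 298 K, Grimme's treatment of low modes. Only this passage was computed, not the one that brings C2 past C11.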